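Drawn as `C[Si](C)(C)[C:9]1=[C:5](Cl)[CH2:3][O:7][C:2](=O)[CH2:1]1>>C[Si](C)(C)[C:9]([C:5](Cl)=[CH2:3])=[CH2:1].O=[C:2]=[O:7]`, the change asks for two bonds to break, C1-C2 and C3-O7, and for no bond to form between atoms that were apart. The reactant is a six-membered cyclic ester with one carbon-carbon double bond in its ring. Its ring oxygen is O7, which is joined to the carbonyl carbon C2 on one side and to the methylene carbon C3 on the other. C2 carries the carbonyl oxygen and is joined to another methylene carbon, C1. C1 is attached to C9 and C3 to C5, and C9 and C5 are the two ends of the ring double bond. C9 bears the trimethylsilyl group and C5 bears the chlorine. The ring opens into two molecules. C1-C9 rises to a double bond, C5-C3 rises to a double bond, and C9-C5 drops to a single bond, which gives a diene in which C1 and C3 now stand as terminal methylene groups. O7-C2 rises to a double bond, and C2 with its two oxygens leaves as carbon dioxide. Of this reaction's class 45 reactions are computed by us and summarised on a card (the numbers of one class's reactions, counted together); each is, as drawn, a retro-hetero-Diels-Alder loss of carbon dioxide from a 3,6-dihydro-2-pyranone to a diene; without exception they start from a 3,6-dihydro-2-pyranone with groups at positions 4 and 5, neither of them an aryl or hetaryl group; in all they have 9 to 12 non-hydrogen atoms. Measured from the minimum at the reactant end of the path, every barrier here is an electronic energy at ωB97M-V/def2-TZVP//B3LYP-D3(BJ)/def2-SVP in the gas phase. The barriers on the card centre on a median of 45.3 kcal/mol and, for eight of ten, stay between 36.4 kcal/mol and 50.5 kcal/mol. As an estimate for a member left out, the median of the others has a mean absolute error of 3.3 kcal/mol; for 58% of the members it lies within two kcal/mol. The estimate for this reaction is 45.3 kcal/mol: the median of the members beside it. The barrier that the calculation finds for this reaction is 47.1 kcal/mol. This barrier lies inside the span in which eight of ten of the card's barriers lie. The estimate stands 1.8 kcal/mol too low, which is smaller than the 3.3 kcal/mol that the card errs by on the mean. At the saddle point, C1-C2: between 1.69 Å and 1.80 Å in eight of ten of the card's reactions, 1.75 Å by the card's estimate, 1.75 Å in the calculation; C3-O7: between 2.14 Å and 2.22 Å in eight of ten of the card's reactions, 2.19 Å by the card's estimate, 2.18 Å in the calculation.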